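`C/C(=[N:1]\NC(=O)c1ccc(-n2cccc2)cc1)[C:6]([NH:5][c:4]1c(Cl)ccc[c:2]1Cl)=[O:7]`

Start at the far end, where a pyrrole ring hangs by its nitrogen from a benzene ring. The opposite corner of that benzene carries a carbonyl, which leads through a further nitrogen to imine nitrogen N1. The imine carbon bears a methyl group and is bonded to C6, the carbonyl carbon that holds O7. From C6 the chain reaches N5, which carries H5 and ring carbon C4, and that ring has a chlorine on each side of C4. The moving part is C6-N5. What happens here is a rotation around the carbon-nitrogen bond in an N-aryl amide. Start and end share this drawing. Both geometries and energies rest on a neural network potential, OrbMol v2.

The forecaster took the start as the usual trans amide, with C4 beside O7 and H5 leaning toward N1 in a weak contact supported by the conjugated imine and carbonyl. It worked from a note on the starting form, the drawing and the kind of step, and no number. It reasoned that the flanking chlorines turned the ring almost square to the amide plane, leaving the nitrogen's electrons to the carbonyl, while the electron-poor imine carbon made that carbonyl more demanding still. Rotation had to break this resonance and the contact as well, and it placed the barrier near the high end for secondary amides in the gas phase. The end form, with H5 beside O7, lost the contact, pressed the ring and its chlorines against the imine unit and had a poorer dipole arrangement, and it judged this form clearly uphill. At the saddle point it pictured a pyramidal nitrogen with the resonance gone and a stretched axis.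

Gas-phase electronic energy is meant, counted from the starting minimum. This step carries a barrier of 18.0 kcal/mol and a barrier of 14.9 kcal/mol for the way back. One initial conformer underlies the barrier. The step ends 3.1 kcal/mol above its start. The guess for the barrier, 19.5 kcal/mol, lay 1.5 kcal/mol too high. For end minus start the guess came to 6.0 kcal/mol, 2.9 kcal/mol too high. OrbMol v2 imitates ωB97M-V/def2-TZVPD.

C4 and H5 trade places: C4 is on the side of O7 in the first minimum, H5 in the second minimum. At the saddle point the dihedral angle O7-C6-N5-H5 comes to 62°; it is about -170° in the first minimum and about 10° in the second minimum. The torsion angle O7-C6-N5-C4 is about -5° in the first minimum, -76° in the transition structure and about -170° in the second minimum. At the saddle point C4 and H5 straddle the carbonyl plane and lean toward O7. C6-N5 passes from 1.36 Å in the first minimum to 1.44 Å at the saddle and to 1.37 Å in the second minimum. The forecast of 1.44 Å for the axis at the saddle point met the computed value. The angle sum at N5 reads about 345° at the saddle, against 358° in the first minimum and 360° in the second minimum. C6-O7 passes from 1.21 Å through 1.20 Å in the transition state to 1.21 Å. At the transition state the distance H5···N1 stands at 3.3 Å; it is 2.2 Å in the first minimum and 3.7 Å in the second minimum. The group joined through N5-C4 turns as well. The twist about N5-C4 (zero when flat) goes from about 70° in the first minimum to about 30° at the saddle and to about 60° in the second minimum. Just one of the two paths over the top was followed.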